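Start with what flanks the amide bond in each compound. In `[c:2]1([NH:7][C:6]([c:5]2ccc(c[cH:4]2)C(OC)=O)=[O:3])[n:1][nH]c2c1ccc(-c1ccc(O)cc1)c2`, case A, the carbonyl carbon C6 carries C5 of a benzene ring, and that ring holds a methyl ester at the opposite position. The amide nitrogen N7 carries H7 and C2, a carbon of the five-membered ring of an indazole, and the fused benzene ring of that indazole holds a hydroxyphenyl group. In `N(C(=O)c1ccc(cc1)F)C(C)(C)[C:10]([NH:12][c:13]1nc(n(n1)-c1ccc(F)cc1)C(C)(C)C)=[O:11]`, case B, the carbonyl carbon C10 carries a saturated carbon with two methyl groups and the nitrogen of a fluorobenzoyl amide. The amide nitrogen N12 carries H12 and C13, a carbon of a five-membered ring with three nitrogens. That ring also holds a tert-butyl group and a fluorophenyl group.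

Each shows a rotation about the carbon-nitrogen bond in an N-aryl amide. The two amides are alike at the nitrogen: each has a hydrogen and a carbon of an aromatic five-membered ring, and a ring nitrogen sits beside that carbon. They differ on both sides of the bond. The carbonyl partner is an aromatic ring carbon in case A and a saturated carbon in case B. C13 has ring nitrogens on both sides, whereas C2 has a ring nitrogen on one side and a fusion carbon on the other. The structures and energies were taken from OrbMol v2, which is a neural network potential.

Take case A first. C2 and H7 of case A trade places: C2 is on the side of O3 at the outset, H7 at the finish. At the top C2 and H7 of case A straddle the carbonyl plane and lean toward O3. The dihedral angle O3-C6-N7-H7 of case A reads 72° at the top, against about -165° at the outset and about 0° at the finish. The dihedral angle O3-C6-N7-C2 of case A moves from about -5° through -57° at the top to about -155°. Now look at the bond and its neighbours. C6-N7 of case A goes from 1.37 Å at the outset to 1.45 Å at the top and to 1.38 Å at the finish. C6-O3 of case A reads 1.20 Å at the top, against 1.21 Å at the outset and 1.21 Å at the finish. The angle sum at N7 of case A reads about 340° at the top, against 358° at the outset and 355° at the finish. The two rings take part as well. The departure from flat about C5-C6 of case A reads about 5° at the top, against about 25° at the outset and about 35° at the finish. A turn about N7-C2 of case A comes with the motion. At the outset the twist about N7-C2 (zero when flat) of case A is about 30°, at the top about 40°, at the finish about 45°. The potential was fitted to ωB97M-V in def2-TZVPD. Next come the energies of this turn. The measure is gas-phase electronic energy, from the starting minimum. Getting over takes a climb of 14.9 kcal/mol to the saddle point for case A. A single starting conformer stands behind each barrier. From the finish, the molecule faces a barrier of 12.2 kcal/mol for the way back of case A. The end of case A lies 2.7 kcal/mol above the start.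

On to case B. At the outset C13 of case B stands on the side of O11, and at the finish H12 does. C10-N12 of case B reads 1.44 Å at the top, against 1.37 Å at the outset and 1.37 Å at the finish. A turn about N12-C13 of case B comes with the motion. The energy bill here is a barrier of 9.5 kcal/mol for case B. Counted from the start, the final form of case B is 2.1 kcal/mol higher.

Now put the pair side by side. From case B to case A the barrier goes up by 5.4 kcal/mol. Read that figure with both whole drawings in front of you. These molecules differ in more than the groups beside the axis. The ester, the hydroxyphenyl group, the tert-butyl group and the fluorinated rings all belong in that picture. One saddle point was computed per molecule, and others may exist.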